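`CC(C)[O:9][C:1]1(CC2CCC2)[N:7]=[N:2]1`

Notes to self: one saddle point, several barriers. C1 carries the isopropoxy oxygen O9 and a methylene group bearing a cyclobutane ring. C1 also belongs to a three-membered ring with N7 and N2, and those two nitrogens are joined by a double bond. The reaction as drawn: `CC(C)[O:9][C:1]1(CC2CCC2)[N:7]=[N:2]1>>CC(C)[O:9][C:1]CC1CCC1.[N:7]#[N:2]`. As drawn, from left to right, this step is a loss of dinitrogen from a diazirine to a carbene. C1-N7 breaks and C1-N2 breaks in this step. N7 and N2 leave as dinitrogen, while C1 keeps O9 and the methylene group.

Two questions for later me. How high is the saddle point on the way there? And what happens to that height each time the kind of energy changes?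

Unless something else is named, barriers are counted from the reactant at its lowest located minimum and given in electronic energy, in the gas phase, at ωB97M-V/def2-TZVP//B3LYP-D3(BJ)/def2-SVP. Start with the bare electronic energy: the step has a 30.0 kcal/mol barrier at ωB97M-V/def2-TZVP//B3LYP-D3(BJ)/def2-SVP in the gas phase, in electronic energy, above the reactant at its lowest located minimum.

Next, zero-point energy, where the step has a 28.1 kcal/mol barrier at ωB97M-V/def2-TZVP//B3LYP-D3(BJ)/def2-SVP in the gas phase, in electronic energy with zero-point energy, above the reactant at its lowest located minimum. Seen as a shift, the barrier, counted from the reactant at its lowest located minimum, falls by 1.9 kcal/mol when electronic energy with zero-point energy takes the place of electronic energy at B3LYP-D3(BJ)/def2-SVP in the gas phase. Enthalpy comes next, and here the calculation gives a 28.3 kcal/mol barrier at ωB97M-V/def2-TZVP//B3LYP-D3(BJ)/def2-SVP in the gas phase, in enthalpy, above the reactant at its lowest located minimum.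

The barrier that enters the rate constant is the difference between the transition state and the reactant at a stated temperature and standard state, with all thermal terms included. The plain harmonic treatment gives the step a 28.4 kcal/mol barrier at ωB97M-V/def2-TZVP//B3LYP-D3(BJ)/def2-SVP in the gas phase, in free energy (harmonic, 1 atm), above the reactant at its lowest located minimum. As a shift, the barrier, counted from the reactant at its lowest located minimum, falls by 1.6 kcal/mol when free energy (harmonic, 1 atm) takes the place of electronic energy at B3LYP-D3(BJ)/def2-SVP in the gas phase. Once the low modes get their own treatment, the step has a 28.1 kcal/mol barrier at ωB97M-V/def2-TZVP//B3LYP-D3(BJ)/def2-SVP in the gas phase, in free energy (low modes after Grimme, 1 atm), above the reactant at its lowest located minimum.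

What about the standard state? Switching it gives a 28.4 kcal/mol barrier at ωB97M-V/def2-TZVP//B3LYP-D3(BJ)/def2-SVP in the gas phase, in free energy (harmonic, 1 M), above the reactant at its lowest located minimum for the harmonic treatment. The low-mode treatment then comes with a 28.1 kcal/mol barrier at ωB97M-V/def2-TZVP//B3LYP-D3(BJ)/def2-SVP in the gas phase, in free energy (low modes after Grimme, 1 M), above the reactant at its lowest located minimum.

Now for where the step ends up. The step has a reaction energy of 3.4 kcal/mol at B3LYP-D3(BJ)/def2-SVP in the gas phase, in electronic energy, between the minima at the two ends of the path. The calculation also gives a reaction energy of -1.9 kcal/mol at ωB97M-V/def2-TZVP//B3LYP-D3(BJ)/def2-SVP in the gas phase, in electronic energy, between the minima at the two ends of the path.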